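`CCOC(=O)[C@:9]1(CC)[CH2:3][C:5](=O)[O:8]1`

On C9 of the lactone ring stand an ethyl group and an ethyl ester group, and its two ring neighbours are C3, a methylene carbon with two hydrogens, and O8, the ring oxygen. The fourth ring atom, C5, is bonded to both C3 and O8 and carries a carbonyl oxygen that bears no label. The step as drawn is `CCOC(=O)[C@:9]1(CC)[CH2:3][C:5](=O)[O:8]1>>CCOC(=O)[C:9](CC)=[CH2:3].O=[C:5]=[O:8]`. As drawn, from left to right, this step is a loss of carbon dioxide from a beta-lactone ([2+2] cycloreversion to an alkene).

The reactant, `CCOC(=O)[C@:9]1(CC)[CH2:3][C:5](=O)[O:8]1`, is a neutral molecule with no formal charges, and its ring has four members: C9, C3, C5 and O8, in that order around the ring. C9 is a quaternary carbon and the one stereocentre in the drawing. The carbon of the ester group is joined to C9 and stands outside the ring, with its own carbonyl oxygen and its ethoxy group.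

Two bonds of the ring break, C3-C5 and C9-O8, and these two lie opposite each other in the ring. C3-C9 rises to a double bond, and O8-C5 rises to a double bond. No hydrogen changes its atom, and every atom of the reactant appears in one of the two products. The first product is `[CH2:3]=[C:9](CC)C(=O)OCC`, an alkene in which C3 is now a methylene end and C9 bears the ethyl and ester groups on a doubly bonded carbon. The second is `O=[C:5]=[O:8]`, in which C5 bears two doubly bonded oxygens, O8 and its original carbonyl oxygen.

Electronic energies in the gas phase, barriers from the reactant at its lowest located minimum; both levels on geometries from B3LYP-D3(BJ)/def2-SVP. From B3LYP-D3(BJ)/def2-SVP to ωB97M-V/def2-TZVP this step's barrier goes from 34.6 kcal/mol to 41.2 kcal/mol: by +6.6 kcal/mol. The class's own record, 166 steps computed alike: a median move of +6.4 kcal/mol, eight of ten from +4.3 kcal/mol to +8.0 kcal/mol: this step lies inside that span. Add the class's median to a barrier at B3LYP-D3(BJ)/def2-SVP: in eight of ten or more of these steps the sum lay within 2.1 kcal/mol of the barrier at ωB97M-V/def2-TZVP; on a next step of the class allow for as much. Held against this step: the sum, 41.0 kcal/mol, lies 0.2 kcal/mol from the barrier at ωB97M-V/def2-TZVP, 41.2 kcal/mol: inside the allowance.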